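B: How high is the barrier to closing this ring, and how much of the new bond exists at the top of the climb?

A: Start from the drawing: `C[C:3](=[O:8])[C-:4](C)[N+:7]#[C:1]C(F)F>>C[c:3]1[o:8][c:1](C(F)F)[n:7][c:4]1C`. As drawn, from left to right, this step is a ring closure of a C-acyl nitrile ylide to an oxazole.

B: Which bonds have to change?

A: One bond forms, C1-O8, and none breaks. C3-O8 drops to a single bond, and C4-C3 rises to a double bond. C1-N7 is drawn triple on the left and stands in the ring on the right. The product is a five-membered ring.

B: What sits on the reacting atoms?

A: C1 carries the difluoromethyl group, while C3 and C4 carry a methyl group each. C4 bears the formal negative charge and N7 the formal positive charge.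

B: So O8 has to reach C1. How far apart are they at the saddle point?

A: The optimised structure has C1-O8 measuring 2.38 Å at the transition state, and the ring ends with C1-O8 measuring 1.35 Å at the product end of the path.

B: How far has the bonding come there?

A: The charges are IAO charges and the bond orders are of Wiberg's kind, in the IAO basis, at B3LYP-D3(BJ)/def2-SVP. The new link shows a C1-O8 bond order of 0.20 at the transition state, and C1-O8 has covered 14% of the way to its product bond order.

B: And the bonds already drawn?

A: The same structure has a C4-C3 bond order of 1.10, a C1-N7 bond order of 2.00 and a C3-O8 bond order of 1.69.

B: Where does that place it on the path?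

A: This is an early transition state.

B: Does charge shift on the two atoms that are joining?

A: O8 holds -0.42 e on O8 at the reactant end of the path and -0.42 e on O8 at the transition state. C1 shows -0.03 e on C1 at the reactant end of the path and 0.05 e on C1 at the transition state.

B: Now the energy. How high is the climb?

A: The level is ωB97M-V/def2-TZVP//B3LYP-D3(BJ)/def2-SVP in the gas phase, the energies are given in free energy (low modes after Grimme, 1 M) and a barrier is counted from the reactant at its lowest located minimum, unless something else is named. The calculation gives a barrier of 4.9 kcal/mol at ωB97M-V/def2-TZVP//B3LYP-D3(BJ)/def2-SVP in the gas phase, in free energy (low modes after Grimme, 1 M), above the reactant at its lowest located minimum.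

B: And where does the step end?

A: The ring closure ends with a -46.6 kcal/mol reaction energy at ωB97M-V/def2-TZVP//B3LYP-D3(BJ)/def2-SVP in the gas phase, in free energy (low modes after Grimme, 1 M), between the reactant and the product, each at its lowest located minimum.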